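What changes between the two sides of this step, atom by atom, and what can I carry over to another step of its kind?

Start with the drawing, and with what sits on or next to the reacting atoms: `CS(=O)(=O)/[CH:6]=[CH:8]/[CH:1]=[CH2:7].O=C[CH:3]=[CH2:5]>>CS(=O)(=O)[C@H:6]1[CH:8]=[CH:1][CH2:7][CH2:5][C@@H:3]1C=O`. The step drawn here, read from left to right, is a Diels-Alder reaction. On the left stand two molecules. One is an open-chain diene, with its double bonds C8-C6 and C7-C1 joined by the single bond C1-C8. A methylsulfonyl group sits on C6, attached through its sulfur, and C6 also carries one hydrogen. C7, at the opposite end of the chain, is a methylene end. The other molecule is acrolein, whose double bond is C5-C3. C5 is a methylene end, and C3 bears the formyl group, which places a carbonyl carbon right next to a reacting atom. On the right stands one molecule, a substituted cyclohexene. C7-C5 and C6-C3 are the new bonds, and they close a ring of six carbons. C8-C6, C7-C1 and C5-C3 each drop to a single bond, while C1-C8 rises to a double bond. C7 and C5 are now ring methylene groups. The product has two stereocentres, C6 and C3, each drawn with a defined configuration.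

All energies are electronic energies in the gas phase; the two levels differ in how the energy is computed, not in the structures: the geometries are those of B3LYP-D3(BJ)/def2-SVP; reaction energies are differences between the separate, relaxed molecules of the two sides. The reaction energy of this step is -39.5 kcal/mol at B3LYP/def2-SVP, -50.1 kcal/mol at B3LYP-D3(BJ)/def2-SVP, a shift of -10.6 kcal/mol. Among the 4,069 steps counted for this class, the shift has its median at -9.3 kcal/mol; -11.3 kcal/mol to -7.7 kcal/mol holds eight of ten; among those counted, this step lies inside that span. With a further step of this class in hand, the estimate of the reaction energy at B3LYP-D3(BJ)/def2-SVP is the value at B3LYP/def2-SVP less 9.3 kcal/mol, with a margin of 2.0 kcal/mol, that span's farthest reach from its median; it is the shift's spread that the margin measures: how near either level comes to the true value is another matter. This step by the rule: -39.5 kcal/mol less 9.3 kcal/mol comes to -48.8 kcal/mol, against -50.1 kcal/mol at B3LYP-D3(BJ)/def2-SVP, a gap of 1.3 kcal/mol, inside the margin.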